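The forecaster thought of a six-membered ring with four nitrogen atoms as electron-deficient, and it thought of a methoxy-substituted alkyne as electron-rich. The step in question is drawn as `COC(=O)C[c:7]1[n:3][n:1][cH:6][n:10][n:9]1.CO[C:2]#[CH:5]>>COC(=O)C[C@@:7]12[N:3]=[N:1][C@@H:6]([N:10]=[N:9]1)[CH:5]=[C:2]2OC`. As drawn, from left to right, this step is a Diels-Alder reaction of an azine with an alkyne. Partner A is `COC(=O)C[c:7]1[n:3][n:1][cH:6][n:10][n:9]1`, which bears N1, N3, C6, C7, N9 and N10, and partner B is `[CH:5]#[C:2]OC`, which bears C2 and C5.

In partner A the ring carbon C7 carries a methylene group that leads to the ester group, while C6 carries a hydrogen. C6 and C7 are separated by N3 and N1 on one side of the ring and by N9 and N10 on the other. In partner B, C2 carries the methoxy group and C5 carries a hydrogen. Two bonds form, C7-C2 and C6-C5. In the drawn product C6 and C7 are linked by three two-atom bridges: N3-N1 and N9-N10, each drawn as a double bond, and C2-C5, also drawn as a double bond.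

The forecaster reasoned that the methoxy group would push electron density onto C5. It reasoned that C5 should therefore be the nucleophilic end of the alkyne. The forecaster expected C5 to attack C6, since that unsubstituted ring carbon should be the most exposed and the most electrophilic. The forecaster expected C6-C5 to be the shorter of the two forming bonds at the transition state. It expected C7-C2 to stay long, since this bond would join two substituted carbons and C2 should be the weaker nucleophile. The forecaster reasoned that the ring should be a reactive partner with only one alkyl substituent and a retained hydrogen. It reasoned that the methoxy group should make the alkyne a good partner as well. The forecaster concluded that both features should hold the barrier down. The forecaster expected a strongly exothermic step with long forming bonds, and it expected an early transition state from both.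

The optimised saddle point has C6-C5 measuring 1.97 Å at the transition state. The forecast of 2.12 Å for C6-C5 proved 0.15 Å too long, which counts as a hit. The other forming bond in that structure is C7-C2 measuring 2.58 Å. The forecast of 2.60 Å for C7-C2 proved 0.02 Å too long, which counts as a hit. The new ring system has C7-C2 measuring 1.50 Å at the product end of the path and C6-C5 measuring 1.49 Å.

The next question is how far the bonds have come at the saddle point. The bond orders are of Wiberg's kind, in the IAO basis and the charges are IAO charges, at B3LYP-D3(BJ)/def2-SVP. The saddle point carries C7-C2 with a bond order of 0.16 at the transition state and C6-C5 with a bond order of 0.45. Expressed as progress, C7-C2 stands at 16% of its change in bond order, and C6-C5 stands at 43% of its change in bond order. The two forming bonds have made 29% of their change in bond order on average. The blind forecast that the transition state would be early holds: the saddle point is early. C6-C5 is further along than C7-C2 at the transition state, and the path has a single stage.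

The bonds of the old ring have also begun to shift in the same structure. The ring bonds at C7 show C7-N9 with a bond order of 1.29 at the transition state and C7-N3 with a bond order of 1.30. Those at C6 show N10-C6 with a bond order of 1.20 and N1-C6 with a bond order of 1.21. The nitrogen-nitrogen bonds show N9-N10 with a bond order of 1.57 and N3-N1 with a bond order of 1.55. The alkyne unit shows C2-C5 with a bond order of 2.33. Charge passes between the partners at this point: partner A has taken up 0.20 e of charge at the transition state, and partner B has given up 0.20 e of charge at the transition state.

What remains is the energy of the step. Unless something else is named, barriers are counted from the complex of the two partners and given in electronic energy, in the gas phase, at ωB97M-V/def2-TZVP//B3LYP-D3(BJ)/def2-SVP. The step as a whole has a reaction energy of -42.6 kcal/mol between the minima at the two ends of the path, in electronic energy at ωB97M-V/def2-TZVP//B3LYP-D3(BJ)/def2-SVP in the gas phase. The saddle point presents a 23.2 kcal/mol barrier above the complex of the two partners, in electronic energy at ωB97M-V/def2-TZVP//B3LYP-D3(BJ)/def2-SVP in the gas phase. The blind forecast of 17.0 kcal/mol for the barrier in electronic energy above the complex of the two partners at ωB97M-V/def2-TZVP//B3LYP-D3(BJ)/def2-SVP in the gas phase proved 6.2 kcal/mol too low.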